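`C/[N+:7]([O-:2])=[CH:6]/c1cccc(Cl)c1.FC(F)C[C:4]#[CH:3]`

Two bonds have to be made, C6-C3 and O2-C4, and the reaction as drawn shows where: `C/[N+:7]([O-:2])=[CH:6]/c1cccc(Cl)c1.FC(F)C[C:4]#[CH:3]>>C[N:7]1[O:2][C:4](CC(F)F)=[CH:3][C@@H:6]1c1cccc(Cl)c1`. Take nothing on trust and check each atom. On the left, N7 carries a methyl group, a formal positive charge and O2, and O2 carries the formal negative charge. N7 is doubly bonded to C6, which holds one hydrogen and the chlorophenyl ring. The other partner has a terminal triple bond: C3 holds a hydrogen, and C4 holds the difluoroethyl chain.

On the right, N7, O2, C4, C3 and C6 stand in a ring of five atoms. Check that ring too: O2 is joined to N7 and C4, C4 to C3, C3 to C6, and C6 back to N7. The labels pair C6 with C3 and O2 with C4, so the oxygen sits on the carbon that bears the chain. C6-N7 drops to a single bond in that ring, and C3-C4, triple on the left, is drawn double on the right.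

As drawn, from left to right, this step is a 1,3-dipolar cycloaddition of a nitrone to an alkyne.

A drawing gives connections and a class name, and a sceptic wants heights, distances and positions. The setting, unless another is named: electronic energy, B3LYP-D3(BJ)/def2-SVP, the gas phase, with a barrier measured from the complex of the two partners. The charges are IAO charges and the bond orders are of Wiberg's kind, in the IAO basis.

What separates C6 from C3, and O2 from C4, near the start of the stretch in which the bonds change? 4% of the way along the stretch of the path in which the bonds change, the electronic energy at B3LYP-D3(BJ)/def2-SVP in the gas phase lies 8.6 kcal/mol above the complex of the two partners; C6-C3 measures 2.58 Å (bond order 0.07), O2-C4 measures 2.47 Å (0.07).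

Where, on the stretch in which C6-C3 and O2-C4 change, does the transition state lie? The transition state lies at 39% of the stretch of the path in which the bonds change.

How far have C6-C3 and O2-C4 come at that point? The two forming bonds have made 32% of their change in bond order at the transition state, on average: by that measure (under 40% early, over 60% late) it is early; where it lies on the way, in per cent of the stretch, is another measure.

How high is the barrier on the way to C6-C3 and O2-C4? The calculation gives a barrier of 17.6 kcal/mol in electronic energy above the complex of the two partners at B3LYP-D3(BJ)/def2-SVP in the gas phase. Beside it stands a barrier of 19.7 kcal/mol in electronic energy above the complex of the two partners at ωB97M-V/def2-TZVP//B3LYP-D3(BJ)/def2-SVP in the gas phase.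

And what do C6-C3 and O2-C4 measure at the close of the stretch? 99% of the way along the stretch of the path in which the bonds change, the electronic energy at B3LYP-D3(BJ)/def2-SVP in the gas phase lies 28.8 kcal/mol below the complex of the two partners; C6-C3 measures 1.56 Å (bond order 0.96), O2-C4 measures 1.44 Å (0.97).

The point at 99% of that stretch is not the path's end: its energy stands 8.3 kcal/mol above the minimum at the product end of the path. The step carries a reaction energy of -37.1 kcal/mol in electronic energy between the minima at the two ends of the path at B3LYP-D3(BJ)/def2-SVP in the gas phase.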